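Which groups sit at the reacting atoms? The reaction as drawn is `C=[CH:9][NH:7][CH2:3][NH:2]C=O>>[NH:7]=[CH2:3].C=[CH:9][NH:2]C=O`. In the open chain, N7 carries a vinyl group through C9, an alkene carbon, and N2 carries a formyl group as an amide nitrogen. The methylene carbon C3 links the two nitrogens, and each nitrogen bears one hydrogen.

The steps of one class all share one pattern of changing bonds between the same elements; in this step a carbon-nitrogen bond forms, two carbon-nitrogen bonds break and a carbon-nitrogen single bond becomes a double bond; the members are steps that start from one molecule, taken from a public data set and computed anew. Of a structure only the changing bonds, and which of them have an atom in common, decide on membership; 10 non-hydrogen atoms is the largest member's size.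

Which bonds change between these atoms? N2-C9 forms, and the vinyl group passes from N7 to N2. N7-C9 breaks. C3-N2 breaks in the same step, and C3-N7 rises to a double bond.

Where do these four changes meet? C9, N7, C3 and N2 are the reacting atoms, and at the saddle point they form a ring of four atoms.

What comes out of the one molecule? Two molecules do. C3 and N7 leave as an imine, with a methylene end at C3 and one hydrogen on N7. N2 now bears the vinyl group through C9 beside its formyl group, in a formamide with one hydrogen on that nitrogen.

The geometries come from B3LYP-D3(BJ)/def2-SVP; the barriers, electronic energies in the gas phase, count from the minimum at the reactant end of the path.

93.4 kcal/mol at M06-2X/def2-TZVP, 92.6 kcal/mol at ωB97M-V/def2-TZVP: this step's barrier moves by -0.8 kcal/mol between the two. Eight of ten of the 162 steps of its class computed alike show a move between -1.9 kcal/mol and -0.5 kcal/mol, with a median of -1.2 kcal/mol: this step lies inside that span. What carries over to a next step computed alike is the barrier at M06-2X/def2-TZVP plus the class's median, with an allowance of 0.7 kcal/mol, as an estimate of the barrier at ωB97M-V/def2-TZVP: eight of ten or more of the counted steps lay inside. With nothing added this step's barriers at M06-2X/def2-TZVP and at ωB97M-V/def2-TZVP lie 0.8 kcal/mol apart; with the median added the sum reads 92.2 kcal/mol and misses by 0.4 kcal/mol: within the allowance. This step is itself among the 162 steps counted.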